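Notes to self on one four-centre step, forecast and then calculation.

On seeing the structures, the forecaster thought of an insertion of a carbon-carbon double bond into a nitrogen-carbon single bond. What can be read off the drawing is this: `C/[CH:9]=[CH:7]\O.N[NH:5][CH:8]=O>>C[C@@H:9]([CH:8]=O)[C@H:7](O)[NH:5]N`. C9-C8 forms, C7-N5 forms, and N5-C8 breaks. C7 carries the hydroxyl group and C9 the methyl group; N5 carries the terminal amino group and C8 is the formyl carbon. The reacting atoms C9, C7, N5 and C8 close a ring of four atoms at the transition state. To fix the names, partner A is `N[NH:5][CH:8]=O`, which bears N5 and C8, and partner B is `C/[CH:9]=[CH:7]\O`, which bears C7 and C9.

The forecaster reasoned that a ring of this size gives poor orbital overlap and that this should make the step costly. It reasoned further that the nitrogen lone pair of the formyl hydrazide is shared with the carbonyl group, and that this extra stability would have to be given up on the way to the saddle point. The forecaster thought that the hydroxyl group of the enol should help somewhat. Even so, it expected the cost of the ring and of the lost conjugation to decide the height of the barrier.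

On the geometry, the forecaster pictured the nitrogen-carbonyl bond as stretched a good way but not yet gone. It expected the new bond from nitrogen to C7 to be fairly short already, since nitrogen should stay tied to one carbon throughout. The forecaster argued that the cleavage would be far along and that the new carbon-carbon bond would have to be largely made, so it expected a late transition state.

Now the calculation, starting with geometry. In partner A the bond to be broken starts with an N5-C8 distance of 1.36 Å at the reactant end of the path. The optimised saddle point has an N5-C8 distance of 1.54 Å at the transition state. On this bond, the forecast of 1.75 Å for N5-C8 is 0.21 Å longer than the calculated value.

The nitrogen's new bond comes next. At the same point the structure shows a C7-N5 distance of 2.13 Å, and the path ends with a C7-N5 distance of 1.45 Å at the product end of the path. The blind forecast of 1.95 Å for C7-N5 at the transition state is 0.18 Å shorter than the calculated value. For my own orientation, N5-C8 at the transition state, 1.54 Å, is shorter than C7-N5, 2.13 Å. The carbon-carbon contact shows a C9-C8 distance of 1.73 Å at the transition state.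

Then the energy. A convention to keep in mind: barriers are counted from the complex of the two partners; unless something else is named they are given in electronic energy, in the gas phase, at M06-2X/def2-TZVP//B3LYP-D3(BJ)/def2-SVP. A split into parts exists from the other starting point: the 40.4 kcal/mol of electronic energy to distort partner A, the 16.8 kcal/mol of electronic energy to distort partner B and the electronic interaction energy of -13.6 kcal/mol between them add up to the barrier of 43.6 kcal/mol in electronic energy above the separated molecules at B3LYP-D3(BJ)/def2-SVP in the gas phase. Between the two partners, the electronic distortion energy of partner B at B3LYP-D3(BJ)/def2-SVP in the gas phase, 16.8 kcal/mol, is smaller than that of partner A, 40.4 kcal/mol. The climb from the complex comes out as a barrier of 53.3 kcal/mol in electronic energy above the complex of the two partners at M06-2X/def2-TZVP//B3LYP-D3(BJ)/def2-SVP in the gas phase. As to that height, the blind forecast of 43.0 kcal/mol for the barrier in electronic energy above the complex of the two partners at M06-2X/def2-TZVP//B3LYP-D3(BJ)/def2-SVP in the gas phase lies 10.3 kcal/mol under the calculated value. The two ends of the path are linked by a reaction energy of 0.0 kcal/mol in electronic energy between the minima at the two ends of the path at M06-2X/def2-TZVP//B3LYP-D3(BJ)/def2-SVP in the gas phase.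

How far has each bond come at the saddle point? Definitions for this part: charges are IAO charges and bond orders are Wiberg bond orders in the IAO basis, at B3LYP-D3(BJ)/def2-SVP. For the carbon-carbon bond, C9-C8 has made 68% of its change in bond order at the transition state. For the two bonds at nitrogen, C7-N5 has made 32% of its change in bond order, and N5-C8 has made 34% of its change in bond order. Over all of them, the three forming and breaking bonds have made 45% of their change in bond order on average. Regarding where the saddle point sits on the path, the blind forecast that the transition state would be late does not hold: this is a central transition state.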